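Draw the two starting materials side by side, `C[B:1](C)[C@H:4]1[CH:8]=[CH:5][CH:6]=[C:9]1c1ccc(C#N)cc1` and `C[B:1](C)[C@H:4]1[CH:8]=[CH:5][CH:6]=[C:9]1C1CC1`. Each is a cyclopentadiene with a dimethylboryl group on the ring carbon C4. In the step, boron moves to C8, one ring neighbour of C4: B1-C8 forms and B1-C4 breaks. The two ring double bonds move to new positions. The one change sits on C9, the other ring neighbour of C4. C9 carries a 4-cyanophenyl group in one member and a cyclopropyl group in the other. That group stands on an atom that makes or breaks no bond to boron, right next to the carbon that boron leaves.

The forecaster pictured the ring at the transition state as taking on negative charge, with C9 carrying a share of it. It reasoned that the 4-cyanophenyl group should pull that charge through the aryl ring into the cyano group and stabilise the transition state beyond the reactant. The forecaster thought the cyclopropyl group had no way to absorb such charge. It concluded that the 4-cyanophenyl member should have the lower barrier. The forecaster judged that one aryl group would take up only part of the charge, and it expected a gap to match.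

Energies are given in electronic energy at ωB97M-V/def2-TZVP//B3LYP-D3(BJ)/def2-SVP in the gas phase, unless something else is named, and a barrier is counted from the reactant at its lowest located minimum. The blind forecast that the 4-cyanophenyl member would have the lower barrier does not hold: the barrier in electronic energy above the reactant at its lowest located minimum at ωB97M-V/def2-TZVP//B3LYP-D3(BJ)/def2-SVP in the gas phase for the cyclopropyl member, 3.0 kcal/mol, is lower than that for the 4-cyanophenyl member, 4.1 kcal/mol. As for the width of the gap, the blind forecast of 1.5 kcal/mol for the gap by which the 4-cyanophenyl member would lie below the other, both barriers taken in electronic energy above the reactant at its lowest located minimum at ωB97M-V/def2-TZVP//B3LYP-D3(BJ)/def2-SVP in the gas phase, came out 2.6 kcal/mol too large. Going from the cyclopropyl group to the 4-cyanophenyl group on C9, the barrier in electronic energy above the reactant at its lowest located minimum at ωB97M-V/def2-TZVP//B3LYP-D3(BJ)/def2-SVP in the gas phase of the 4-cyanophenyl member lies 1.1 kcal/mol above that of the cyclopropyl member.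

Now the two transition states, side by side. Charges are IAO charges and bond orders are Wiberg bond orders in the IAO basis, at B3LYP-D3(BJ)/def2-SVP. C4 is bonded to C9, and the bond to look at is B1-C4, with the new bond B1-C8 beside it. B1-C4 at the transition state of the 4-cyanophenyl member, 1.82 Å, is longer than B1-C8, 1.76 Å. B1-C4 at the transition state of the cyclopropyl member, 1.79 Å, is longer than B1-C8, 1.75 Å. Taking the boron bonds and the two ring carbons as a set, the two members are about the same in the B1-C8 distance, the B1-C4 distance, the charge on C4 and the charge on C8, all at the transition state. The transition state is central in both members. On boron itself, the calculation has a charge of 0.28 e on B1 at the transition state of the 4-cyanophenyl member beside a charge of 0.26 e on B1 at the transition state of the cyclopropyl member.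

The step ends with boron on C8 and the 4-cyanophenyl or cyclopropyl group still on C9. For the whole step, the reaction energy in electronic energy between the separate, relaxed molecules of the two sides at ωB97M-V/def2-TZVP//B3LYP-D3(BJ)/def2-SVP in the gas phase for the cyclopropyl member, 0.7 kcal/mol, and that for the 4-cyanophenyl member, 1.7 kcal/mol, are about the same. A second pair of barriers comes from the geometry calculations: the barrier in electronic energy above the reactant at its lowest located minimum at B3LYP-D3(BJ)/def2-SVP in the gas phase for the 4-cyanophenyl member, 5.3 kcal/mol, is higher than that for the cyclopropyl member, 3.6 kcal/mol.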